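I begin with the bonds that form and break: `[Pd+:4]<-1<-2([c:6]3cc4/C(C(=O)Nc4cc3)=C/c3c4c([nH]c3)nccc4)(<-[CH2:2]=[CH:5]2C#N)<-[P:1](CCC[P:3]1(C)C)(C)C>>[Pd+:4]<-1<-2([C@@H:5](C#N)[CH2:2][c:6]13ccc1c(/C(=C/c4c[nH]c5c4cccn5)C(N1)=O)c3)<-[P:3](C)(C)CCC[P:1]2(C)C`. In the drawing C6-C2 forms while Pd4-C2 breaks and Pd4-C6 loosens. The neural network potential OrbMol v2 produced the geometries and energies. I name the step. The step is the shift of an aryl carbon from cationic palladium to a bound alkene. Now I read the metal. The ligands of Pd4 at the start include bis(dimethylphosphino)propane. The other partners are the aryl carbon C6, on a ring fused to a lactam, and the alkene C2-C5, with a cyano group on C5. At the start C6 stands across Pd4 from P3, at the end C5 from P1; forms with the ligands rearranged were not examined. The alkene starts in the plane of the other ligands, so no turn from an upright form is in the barrier. This is one step of the cycle, from a complex taken as already formed. At the end C6 still fills a site on Pd4, and the drawing gives this looser hold as an arrow. The system bears a single positive charge overall, with no counterion.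

The forecaster had the drawing, the kind of step, the method and a note on the starting form, but no number. The forecaster judged the steric pressure modest, with small methyl groups on the chelating diphosphine. It reasoned that the strongly donating phosphorus atoms made the cation less electrophilic yet favoured the migration. It expected little reorganisation, with the alkene already sitting next to the aryl group. It reasoned that the cyano group made the alkene a good acceptor, ready to take the aryl carbon at the unsubstituted end, C2, and to leave C5 on the metal. It judged the moderately electron-rich aryl ring a good migrating nucleophile, able to bridge to the metal during the transfer. It therefore expected a fairly low barrier and a moderately early saddle point, with C6 still near the metal. It reasoned that trading the metal-alkene and metal-aryl bonds for a carbon-carbon bond and a metal-alkyl bond would release a fair amount of energy.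

I turn to the computed path. I follow the forming bond first. C6-C2 goes from 2.59 Å in the reactant form to 2.09 Å at the saddle point and to 1.52 Å in the product form. The metal contacts come next. Pd4-C6 goes from 2.07 Å in the reactant form to 2.14 Å in the transition state. In the reactant form Pd4-C2 is 2.37 Å, at the saddle point 2.34 Å, in the product form 2.72 Å. At the saddle point Pd4-C5 is 2.16 Å, in the product form 2.08 Å. Then the rest of the frame. C5-C2 moves from 1.36 Å in the reactant form to 1.42 Å in the transition state and to 1.53 Å in the product form. At the saddle point Pd4-P3 stands at 2.32 Å; it is 2.39 Å in the reactant form and 2.25 Å in the product form. Pd4-P1 is 2.28 Å in the reactant form, 2.31 Å in the transition structure and 2.36 Å in the product form. Now the verdicts on geometry. The forecast of 2.00 Å for C6-C2 in the transition structure ended up 0.09 Å too short. The guess of 2.14 Å for Pd4-C6 in the transition state met the computed value. OrbMol v2 was fitted to ωB97M-V/def2-TZVPD; a small network taught at that level on similar steps corrected the electronic energies. Now the energies. Counting starts at the first minimum, with gas-phase electronic energy, except where stated. The step needs a 3.2 kcal/mol barrier in electronic energy. A single starting conformer underlies the barrier. The forecast of 13.0 kcal/mol for the barrier in electronic energy proved 9.8 kcal/mol too high. Next comes 3.4 kcal/mol as the free energy of activation at 298 K and one atmosphere (low modes after Grimme). The correction enters the electronic energy only, and the thermal terms are the potential's own. The second minimum sits 28.7 kcal/mol below the first in electronic energy. In free energy at 298 K the end lies at -27.4 kcal/mol against the start. I note a barrier that comes to 31.9 kcal/mol in electronic energy for the way back. For the end minus the start in electronic energy the guess came to -15.0 kcal/mol, 13.7 kcal/mol too high.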